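Let us put on the board what the forecaster could see: the structures, the list of bonds that change, the level and the medium. It could see no number of the calculation, neither an energy nor a length. We write the step out in full: `COC(C[S:8]C)OC.N#C[CH2:5][Br:6]>>COC(C[S@@+:8](C)[CH2:5]C#N)OC.[Br-:6]`.

The step drawn here, read from left to right, is a bimolecular alkylation of a sulfide by an alkyl halide to a sulfonium salt.

Partner A is `COC(C[S:8]C)OC`, which bears S8, and partner B is `N#C[CH2:5][Br:6]`, which bears C5 and Br6.

Let us read the drawing slowly. S8 carries a methyl group and a methylene group, and that methylene is joined to a carbon with two methoxy groups. C5 carries the cyano group and Br6. On the right, S8 has three carbon groups and a formal positive charge, and bromide stands alone as an anion. S8-C5 forms and C5-Br6 breaks.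

Now we follow the forecaster's reasoning from those structures. The forecaster pictured sulfur attacking C5 from the side opposite Br6. It reasoned that the two alkyl groups would leave sulfur a soft, fairly strong nucleophile. The forecaster argued that the cyano group would make C5 more electrophilic, and it expected that group to accept some of the negative charge at the transition state. Bromide should be a good leaving group, and the forecaster expected the medium to solvate its departing charge well. The forecaster expected a moderate barrier above the complex of the partners. It expected C5-Br6 to be stretched beyond its normal length at the transition state, and it expected S8-C5 to be still long there. The forecaster reasoned that the medium would damp any tendency of the transition state to be late. It concluded that the transition state would be central.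

We turn to the calculation. The path runs in one stage. At the saddle point, the optimised structure has an angle S8-C5-Br6 of 171° at the transition state.

Let us take the carbon-bromine bond. We start from C5-Br6 at 1.98 Å at the reactant end of the path and come to C5-Br6 at 2.52 Å at the transition state. The forecast of 2.45 Å for C5-Br6 was 0.07 Å too short, which counts as a hit.

Now the sulfur end. The computed saddle point has S8-C5 at 2.45 Å. The forecast of 2.40 Å for S8-C5 was 0.05 Å too short, which counts as a hit. Next on the board comes S8-C5 at 1.83 Å at the product end of the path.

How far have the two bonds come? The bond orders are of Wiberg's kind, in the IAO basis, at B3LYP-D3(BJ)/ma-def2-SVP (with p functions on hydrogen). We write down a bond order of 0.40 for S8-C5 at the transition state and a bond order of 0.43 for C5-Br6. S8-C5 has made 41% of its change in bond order, and C5-Br6 has made 56% of its change in bond order. On average the two forming and breaking bonds stand at 49% of their change in bond order. The blind forecast that the transition state would be central holds: the transition state is central.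

We come to the energies at last. Barriers are counted from the complex of the two partners; unless something else is named they are given in electronic energy, in a conductor-like polarizable continuum model of acetonitrile, at M06-2X/def2-TZVP//B3LYP-D3(BJ)/ma-def2-SVP (with p functions on hydrogen); the geometries were optimised in that medium too. Let us begin with the cost of shaping the partners: the electronic distortion energy of partner B at B3LYP-D3(BJ)/ma-def2-SVP (with p functions on hydrogen) in a conductor-like polarizable continuum model of acetonitrile, 25.8 kcal/mol, is larger than that of partner A, 0.5 kcal/mol. Beside that cost we write an electronic interaction energy of -16.3 kcal/mol between the two distorted partners at the transition state at B3LYP-D3(BJ)/ma-def2-SVP (with p functions on hydrogen) in a conductor-like polarizable continuum model of acetonitrile. The frontier orbitals get one line of their own. The gap from the HOMO of partner A to the LUMO of partner B at B3LYP-D3(BJ)/ma-def2-SVP (with p functions on hydrogen), 4.5 eV, is smaller than the gap from the HOMO of partner B to the LUMO of partner A at B3LYP-D3(BJ)/ma-def2-SVP (with p functions on hydrogen), 8.6 eV.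

For the step from end to end, the calculation has a reaction energy in electronic energy between the minima at the two ends of the path at M06-2X/def2-TZVP//B3LYP-D3(BJ)/ma-def2-SVP (with p functions on hydrogen) in a conductor-like polarizable continuum model of acetonitrile that comes to -6.9 kcal/mol. The climb gets two entries on the board. One entry is a 10.1 kcal/mol barrier in electronic energy above the separated molecules at B3LYP-D3(BJ)/ma-def2-SVP (with p functions on hydrogen) in a conductor-like polarizable continuum model of acetonitrile. The other entry is a 20.8 kcal/mol barrier in electronic energy above the complex of the two partners at M06-2X/def2-TZVP//B3LYP-D3(BJ)/ma-def2-SVP (with p functions on hydrogen) in a conductor-like polarizable continuum model of acetonitrile. The blind forecast of 17.0 kcal/mol for the barrier in electronic energy above the complex of the two partners at M06-2X/def2-TZVP//B3LYP-D3(BJ)/ma-def2-SVP (with p functions on hydrogen) in a conductor-like polarizable continuum model of acetonitrile was 3.8 kcal/mol too low.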